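Student: How high is the barrier when these two molecules close a ring, and what does the transition state look like?

Tutor: Let us begin where a forecaster began who saw only the drawn structures. The forecaster thought at once of a three-atom unit adding across a carbon-carbon double bond in a single event. It reasoned that the carbon end of that unit would be the softer and more reactive end. The forecaster argued that the ester group on the neighbouring alkene carbon should steady any negative character that would develop there. From this it concluded that the carbon-carbon contact should be the shorter of the two at the saddle point, and that the nitrogen-carbon contact should be the longer. For the barrier, the forecaster assumed that the electronic cost would be small and that bringing two free molecules together should add a penalty on top. It thought that the methyl group would add some cost where nitrogen attacks, while the ester should give some help. The forecaster pictured long forming bonds and an alkene that would still be close to flat, and it concluded that the transition state should come early.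

Now the structures themselves, and then the calculation. To fix the names, partner A is `[CH:1]#[N+:5][NH-:6]`, which bears C1, N5 and N6, and partner B is `C/[CH:9]=[CH:7]/C(=O)OCC`, which bears C7 and C9. The whole change is `[CH:1]#[N+:5][NH-:6].CCOC(=O)/[CH:7]=[CH:9]/C>>CCOC(=O)[C@@H:7]1[CH:1]=[N:5][NH:6][C@H:9]1C`. Reading the drawing, C1-C7 forms and N6-C9 forms, so a ring closes, and the product `CCOC(=O)[C@@H:7]1[CH:1]=[N:5][NH:6][C@H:9]1C` holds a ring of five atoms. C7 carries the ester group and C9 carries the methyl group. The C1-N5 triple bond drops to a double bond, and the C7-C9 double bond drops to a single bond.

The next question is the geometry at the saddle point, where the reacting atoms form a ring of five atoms. For the carbon-carbon contact the optimised structure has a C1-C7 distance of 2.38 Å at the transition state. On that length, the forecast of 2.20 Å for C1-C7 is 0.18 Å shorter than the calculated value. The nitrogen end of partner A reaches toward C9, and there the same structure shows an N6-C9 distance of 2.28 Å. The forecast of 2.50 Å for N6-C9 is 0.22 Å longer than the calculated value. The guess that the carbon-carbon contact would be the shorter of the two does not hold. For reference, the finished ring has a C1-C7 distance of 1.52 Å at the product end of the path and an N6-C9 distance of 1.48 Å.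

How far have the bonds come at that point? A word on the measures is needed: charges are IAO charges and bond orders are Wiberg bond orders in the IAO basis, at B3LYP-D3(BJ)/def2-SVP. By these measures C1-C7 has made 23% of its change in bond order at the transition state, and N6-C9 has made 27% of its change in bond order. The alkene of partner B keeps a C7-C9 bond order of 1.58, and partner A keeps a C1-N5 bond order of 2.16. As for the sequence, along the path N6-C9 and C1-C7 change together, and the path runs in one stage. Regarding the place of the saddle point along the path: the blind forecast that the transition state would be early holds: the saddle point is early.

Charge moves between the two molecules as well: partner A has given up 0.07 e of charge at the transition state.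

That leaves your question about the height. The convention comes before any energy: energies are given in free energy (low modes after Grimme, 1 atm) at ωB97M-V/def2-TZVP//B3LYP-D3(BJ)/def2-SVP in the gas phase, unless something else is named, and a barrier is counted from the separated molecules. Across the whole reaction the calculation finds a reaction energy in free energy (low modes after Grimme, 1 atm) between the separate, relaxed molecules of the two sides at ωB97M-V/def2-TZVP//B3LYP-D3(BJ)/def2-SVP in the gas phase that comes to -47.1 kcal/mol. The climb to the saddle point comes out as a barrier of 18.4 kcal/mol in free energy (low modes after Grimme, 1 atm) above the separated molecules at ωB97M-V/def2-TZVP//B3LYP-D3(BJ)/def2-SVP in the gas phase. Set against this number, the blind forecast of 20.0 kcal/mol for the barrier in free energy (low modes after Grimme, 1 atm) above the separated molecules at ωB97M-V/def2-TZVP//B3LYP-D3(BJ)/def2-SVP in the gas phase lies 1.6 kcal/mol over the calculated value and counts as a hit.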